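The step is drawn here: `[Rh+2:5]<-1<-2<-3<-4(<-[c]5([c]4(C)[c]3([c]2(C)[c-]15C)C)C)([O:2]C(C(C)(C)C)=[O:1])<-[n:4]1c2ccccc2ncc1-c1cncc[cH:3]1>>[Rh+2:5]<-1<-2<-3<-4<-5(<-[c-]6([c]2(C)[c]5([c]3(C)[c]64C)C)C)([c:3]2c(-c3cnc4c([n:4]13)cccc4)cncc2)<-[O:2]=C([OH:1])C(C)(C)C` From the pyridine nitrogen, the ring runs round to C3, para to that nitrogen, which carries H3. The ring carbon beside C3 links to the pyrazine ring of a quinoxaline, and N4 of that quinoxaline, flanked by the linked carbon and the fused benzo ring, sits on Rh5. Arrows in the drawing mark atoms through which ligands lend electrons to the metal, and arrows from neighbouring carbons stand for one side-on hold. The ligands on Rh5 at the start include pentamethylcyclopentadienyl and pivalate. Pivalate holds Rh5 through O2 alone, and O1 stands free. The complex holds a single positive charge in all, and the counterion was left out. The step is a carbon-hydrogen cleavage at rhodium in which a bound carboxylate takes the hydrogen. By the drawing, Rh5-C3 and H3-O1 form, and C3-H3 breaks. Both energies and geometries are those of the neural network potential OrbMol v2. Opening the carboxylate chelate comes before this step and is not in the barrier.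

A blind forecast came first; it saw the kind of step, the drawing and a short note on the start, and no number. The forecaster took the metal for an electron-poor cationic rhodium centre and the step for a concerted, base-assisted deprotonation through a six-membered arrangement, with O1 free to reach H3. The start, it reasoned, was probably already well organised, with the aryl ring near the metal and a weak contact between H3 and O1, and the position para to the pyridine nitrogen made H3 relatively acidic, which together kept the cost modest. Pivalate, a somewhat stronger base than simpler carboxylates, would help a little. Against this it set the fused benzo ring beside N4, which crowded the ring ligand, and the strain of bringing the two rings nearly coplanar in the five-membered metallacycle. For the end it pictured neutral pivalic acid still held through its carbonyl oxygen, the lost anionic bond to the cation roughly repaid by a strong rhodium-aryl bond, and hence a step near thermoneutral, slightly downhill. The saddle point it judged fairly central and metal-assisted, with the carbon already near bonding to the metal and the departing hydrogen well stretched.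

The calculation then gave its account. OrbMol v2 aims to copy ωB97M-V/def2-TZVPD; a small network trained at this level on similar steps corrected its electronic energies. Electronic energies contain no zero-point energy, and a hydrogen moves in this step. Numbers mean gas-phase electronic energy, measured from the first minimum. The step crosses a barrier that comes to 6.8 kcal/mol. The barrier is that of a single starting conformer. The guess for the barrier, 15.0 kcal/mol, was 8.2 kcal/mol too high. Counted from the start, the final form is 11.2 kcal/mol lower. The guess for the end minus the start, -2.0 kcal/mol, came out 9.2 kcal/mol too high.

The geometry follows the hydrogen in flight. C3-H3 goes from 1.09 Å at the start to 1.32 Å at the saddle, and H3-O1 is 1.34 Å at the saddle point and 0.98 Å at the end. The angle C3-H3-O1 measures 161° in the transition structure. On the metal side, Rh5-C3 runs from 2.86 Å at the start to 2.26 Å in the transition structure and to 2.04 Å at the end. The pivalate oxygen stays on the metal throughout: Rh5-O2 measures 2.09 Å in the transition structure, against 2.03 Å at the start and 2.17 Å at the end. The angle O2-Rh5-C3 measures 102° in the transition state. The new five-membered ring closes through Rh5, C3, the two linked carbons and N4: the angle N4-Rh5-C3 goes from 76° in the transition structure to 78° at the end. The guess for Rh5-C3 in the transition structure, 2.21 Å, lay 0.05 Å too short, and for C3-H3 in the transition structure the guess was 1.36 Å, 0.04 Å too long.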